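In `FC(F)(F)[C:2](=[CH2:8])[N-:4][N+:5]#[C:7]c1ccco1>>FC(F)(F)[C:2]1=[N:4][N:5]=[C:7](c2ccco2)[CH2:8]1`, which bonds have to be made and which broken? C7-C8 forms, joining the carbon that bears the furan ring to the methylene end. No bond is drawn as breaking outright. C2-C8 drops to a single bond and N4-C2 rises to a double bond. C7-N5 is drawn triple on the left and double on the right. The formal charges drawn on N4 and N5 are absent from the product, which carries a five-membered ring.

As drawn, from left to right, this step is a 1,5-electrocyclisation of an N-vinyl nitrile imine.

How high is the barrier to this closure? And which number has a claim to that name, when one saddle point can be quoted in several kinds of energy, at several levels and in several media? A number needs its terms stated first: the level is ωB97M-V/def2-TZVP//B3LYP-D3(BJ)/def2-SVP in the gas phase, the energies are given in electronic energy and a barrier is counted from the reactant at its lowest located minimum, unless something else is named. On those terms, the closure of the ring faces a barrier of 13.8 kcal/mol in electronic energy above the reactant at its lowest located minimum at ωB97M-V/def2-TZVP//B3LYP-D3(BJ)/def2-SVP in the gas phase.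

A bare electronic energy leaves the vibrations out of the count, so what has to be known next is what they contribute. With zero-point energy included, the calculation arrives at a barrier of 13.1 kcal/mol in electronic energy with zero-point energy above the reactant at its lowest located minimum at ωB97M-V/def2-TZVP//B3LYP-D3(BJ)/def2-SVP in the gas phase. The enthalpy comes next, and the step has a barrier of 12.5 kcal/mol in enthalpy above the reactant at its lowest located minimum at ωB97M-V/def2-TZVP//B3LYP-D3(BJ)/def2-SVP in the gas phase. What of the free energy, with every vibration treated as harmonic? Here the closure faces a barrier of 14.4 kcal/mol in free energy (harmonic, 1 atm) above the reactant at its lowest located minimum at ωB97M-V/def2-TZVP//B3LYP-D3(BJ)/def2-SVP in the gas phase.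

That treatment can itself be questioned. The treatment of low modes after Grimme gives each vibration an entropy lying between that of a harmonic oscillator and that of a free rotor, closer to the rotor the softer the vibration, while zero-point energy and enthalpy stay harmonic. Applied to this saddle point, it yields a barrier of 13.9 kcal/mol in free energy (low modes after Grimme, 1 atm) above the reactant at its lowest located minimum at ωB97M-V/def2-TZVP//B3LYP-D3(BJ)/def2-SVP in the gas phase.

Does the standard state touch these figures? The harmonic treatment on the molar standard state yields a barrier of 14.4 kcal/mol in free energy (harmonic, 1 M) above the reactant at its lowest located minimum at ωB97M-V/def2-TZVP//B3LYP-D3(BJ)/def2-SVP in the gas phase. The treatment after Grimme on the molar standard state yields a barrier of 13.9 kcal/mol in free energy (low modes after Grimme, 1 M) above the reactant at its lowest located minimum at ωB97M-V/def2-TZVP//B3LYP-D3(BJ)/def2-SVP in the gas phase.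

What happens when the method changes and the geometries stay? Keeping the structures of the saddle point and of the minima on both sides as B3LYP-D3(BJ)/def2-SVP gave them, the barrier in electronic energy above the reactant at its lowest located minimum in the gas phase is 17.7 kcal/mol at B3LYP-D3(BJ)/def2-SVP, 17.1 kcal/mol at M06-2X/6-311+G(d,p), 15.7 kcal/mol at ωB97X-D/6-311+G(d,p), 17.6 kcal/mol at ωB97X-D/def2-SVP and 13.8 kcal/mol at ωB97M-V/def2-TZVP. Each of these can then be held against the level of the geometries. To begin, with B3LYP-D3(BJ)/def2-SVP as the reference, M06-2X/6-311+G(d,p)//B3LYP-D3(BJ)/def2-SVP moves the barrier, counted from the reactant at its lowest located minimum, by no more than 0.6 kcal/mol, in electronic energy in the gas phase: the two values count as about the same. Next, with B3LYP-D3(BJ)/def2-SVP as the reference, ωB97X-D/6-311+G(d,p)//B3LYP-D3(BJ)/def2-SVP gives a barrier, counted from the reactant at its lowest located minimum, that is 2.0 kcal/mol lower, in electronic energy in the gas phase. Lastly, with B3LYP-D3(BJ)/def2-SVP as the reference, ωB97X-D/def2-SVP//B3LYP-D3(BJ)/def2-SVP moves the barrier, counted from the reactant at its lowest located minimum, by no more than 0.1 kcal/mol, in electronic energy in the gas phase: the two values count as about the same.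

One question on the barrier remains: what does a surrounding continuum do to it? To begin, going from the gas phase to a conductor-like polarizable continuum model of toluene at B3LYP-D3(BJ)/def2-SVP, in electronic energy, moves the barrier, counted from the reactant at its lowest located minimum, by 0.8 kcal/mol: the two values count as about the same. With the second model of that solvent, going from the gas phase to the SMD (solvation model based on density) continuum model of toluene at B3LYP-D3(BJ)/def2-SVP, in electronic energy, moves the barrier, counted from the reactant at its lowest located minimum, by 0.1 kcal/mol: the two values count as about the same. Turning to the other solvent, going from the gas phase to a conductor-like polarizable continuum model of acetonitrile at B3LYP-D3(BJ)/def2-SVP, in electronic energy, lowers the barrier, counted from the reactant at its lowest located minimum, by 1.6 kcal/mol. With its second model, going from the gas phase to the SMD (solvation model based on density) continuum model of acetonitrile at B3LYP-D3(BJ)/def2-SVP, in electronic energy, lowers the barrier, counted from the reactant at its lowest located minimum, by 1.6 kcal/mol.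

Where does the step lead?

The step has a -47.1 kcal/mol reaction energy in electronic energy between the minima at the two ends of the path at ωB97M-V/def2-TZVP//B3LYP-D3(BJ)/def2-SVP in the gas phase.

The step has a -36.0 kcal/mol reaction energy in electronic energy between the minima at the two ends of the path at B3LYP-D3(BJ)/def2-SVP in the gas phase.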